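Bonds made and broken in `Fc1ccccc1[C@H:8]1[CH2:1][C@H:10]2[CH:11]=[CH:9][C@@H:3]1[CH:4]=[CH:2]2>>Fc1ccccc1[CH:8]=[CH2:1].[cH:10]1[cH:11][cH:9][cH:3][cH:4][cH:2]1`: the two to break are C10-C1 and C3-C8, and every other change sits on atoms that are already joined. The step drawn here, read from left to right, is a retro-Diels-Alder loss of an alkene from a bicyclooctadiene to an arene.

The reactant has three two-carbon bridges between the bridgehead carbons C3 and C10: saturated C8 and C1, then C9 and C11 joined by a double bond, then C4 and C2 joined by a double bond. C3 is bonded to C8, C9 and C4, and C10 to C1, C11 and C2, with one hydrogen on each bridgehead. C8 carries one hydrogen and a fluorophenyl group, with the fluorine on the ring carbon next to the one attached to C8. C1 is a methylene carbon with two hydrogens. C9, C11, C4 and C2 carry one hydrogen each. C8, C3 and C10 are drawn as stereocentres, and neither product has one. C8-C1 rises to a double bond. The alkene is ortho-fluorostyrene, with C1 as its methylene end and C8 attached to the aryl ring. The carbons C10, C11, C9, C3, C4 and C2 form a ring of six in the reactant and make up the benzene. C10-C11, C10-C2, C9-C3 and C3-C4, single bonds in the reactant, gain double-bond character. C11-C9 and C4-C2 are the drawn double bonds of the reactant and stand as ring bonds of benzene in the product.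

The geometries are those optimised in the gas phase, and a solvent model enters by single-point energies on them; every barrier here is an electronic energy at B3LYP-D3(BJ)/def2-SVP; barriers are heights above the reactant at its lowest located minimum. This step's barrier is 23.2 kcal/mol in the gas phase and 22.9 kcal/mol in a conductor-like polarizable continuum model of toluene; the shift with the change of medium is -0.3 kcal/mol. Among the steps counted for the class, 158 in all, the same change of medium shifts the barrier by -0.4 kcal/mol in the median, and by -0.6 kcal/mol to -0.1 kcal/mol in eight of ten; this step belongs to those counted and lies within that span. As for a further step of this class, the barrier in the conductor-like model of toluene is estimated as the one in the gas phase less 0.4 kcal/mol, plus or minus 0.3 kcal/mol, the span's greatest distance from the median; no error of a continuum model is in that margin, only the spread of the shift; with 0.3 kcal/mol of margin on 0.4 kcal/mol, eight cases of ten share the sign of the shift, while its size runs from -0.6 kcal/mol to -0.1 kcal/mol. With this step's own numbers the rule reads 23.2 kcal/mol less 0.4 kcal/mol, or 22.8 kcal/mol, while the conductor-like model of toluene gives 22.9 kcal/mol, and that leaves 0.1 kcal/mol, inside the margin; the barrier in the gas phase, left as it is, lies 0.3 kcal/mol from the value computed in the conductor-like model of toluene. With the geometries unchanged, a better level, ωB97M-V/def2-TZVP, gives this step a gas-phase barrier of 31.5 kcal/mol.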